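Question: for the hydrogen shift `C[C@H:8](c1ncco1)/[CH:9]=[CH:1]\[CH:4]=[CH2:3]>>C/[C:8](c1ncco1)=[CH:9]/[CH:1]=[CH:4]\[CH3:3]`, how far does the computed barrier differ from one level of theory to another?

Two bonds carry the step. H8-C8 breaks and H8-C3 forms. H8 starts on C8, the carbon that bears the methyl group and the oxazole ring, and it ends on C3, the methylene end of the chain. The four carbon-carbon bonds between these two atoms are redrawn in the same step. C8-C9 rises to a double bond, C9-C1 drops to a single bond, C1-C4 rises to a double bond, and C4-C3 drops to a single bond. The reactant `[CH2:3]=[CH:4]/[CH:1]=[CH:9]\[C@H:8](C)c1ncco1` thus becomes the product `[CH3:3]/[CH:4]=[CH:1]\[CH:9]=[C:8](\C)c1ncco1`, in which C3 is a methyl carbon and C8 is part of the chain of double bonds.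

The saddle point and the minima on both sides were optimised at B3LYP-D3(BJ)/def2-SVP in the gas phase; every other level is a single point on those structures. How high is the climb, and what does each of the other levels do to it? One convention is needed for the answer: unless something else is named, an energy here is an electronic energy at B3LYP-D3(BJ)/def2-SVP in the gas phase, and a barrier is counted from the reactant at its lowest located minimum.

The shifts are taken level by level, starting with the same functional name and the other basis set. For this saddle point, going from B3LYP-D3(BJ)/def2-SVP to B3LYP-D3(BJ)/def2-TZVP//B3LYP-D3(BJ)/def2-SVP, in electronic energy in the gas phase, raises the barrier, counted from the reactant at its lowest located minimum, by 2.3 kcal/mol. In the next case, going from B3LYP-D3(BJ)/def2-SVP to M06-2X/def2-TZVP//B3LYP-D3(BJ)/def2-SVP, in electronic energy in the gas phase, raises the barrier, counted from the reactant at its lowest located minimum, by 5.3 kcal/mol. Then, going from B3LYP-D3(BJ)/def2-SVP to PBE0-D3(BJ)/def2-TZVP//B3LYP-D3(BJ)/def2-SVP, in electronic energy in the gas phase, moves the barrier, counted from the reactant at its lowest located minimum, by 0.1 kcal/mol, which counts as about the same. With the fourth level, going from B3LYP-D3(BJ)/def2-SVP to ωB97X-D/6-311+G(d,p)//B3LYP-D3(BJ)/def2-SVP, in electronic energy in the gas phase, raises the barrier, counted from the reactant at its lowest located minimum, by 4.8 kcal/mol. Finally, going from B3LYP-D3(BJ)/def2-SVP to ωB97X-D/def2-TZVP//B3LYP-D3(BJ)/def2-SVP, in electronic energy in the gas phase, raises the barrier, counted from the reactant at its lowest located minimum, by 5.2 kcal/mol.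

What are the barriers themselves, in the same order of levels? In the calculation, with the saddle point and the minima on both sides kept as optimised at B3LYP-D3(BJ)/def2-SVP, the barrier in electronic energy above the reactant at its lowest located minimum in the gas phase comes to 33.3 kcal/mol at B3LYP-D3(BJ)/def2-SVP, 35.5 kcal/mol at B3LYP-D3(BJ)/def2-TZVP, 38.6 kcal/mol at M06-2X/def2-TZVP, 33.2 kcal/mol at PBE0-D3(BJ)/def2-TZVP, 38.1 kcal/mol at ωB97X-D/6-311+G(d,p) and 38.5 kcal/mol at ωB97X-D/def2-TZVP.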